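The forecaster had the two structures, the bonds that change, the level and the medium in front of it; no length, bond order, charge or energy of the calculation was in its view. Drawn with labels on the reacting atoms, the reaction is `CCC[CH2:6][OH:1].C[C:9](c1ncco1)=[O:7]>>CCC[CH:6]=[O:1].C[C@H:9](c1ncco1)[OH:7]`. As drawn, from left to right, this step is an uncatalysed transfer of two hydrogens from an alcohol to a carbonyl group. Partner A is `CCC[CH2:6][OH:1]`, which bears O1, H1, H6 and C6, and partner B is `C[C:9](=[O:7])c1ncco1`, which bears O7 and C9. In the drawing, C6 carries O1, H6 and a propyl chain, while C9 carries O7, a methyl group and an oxazole ring, joined through the ring carbon that lies between nitrogen and oxygen. H6-C6 and O1-H1 break, and H6-C9 and H1-O7 form.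

The forecaster reasoned that nothing here would lower the barrier strongly. It reasoned that the step would have no metal to polarize the carbonyl and no base to deprotonate the alcohol. The forecaster thought the oxazole ring on C9 would help C9 accept H6. It thought the propyl chain on C6 would slightly ease the release of H6. The forecaster argued that C6 would still have to lose H6 without any leaving-group assistance. It concluded that this demand should set the barrier in free energy. The forecaster judged that the step would be close to balanced in energy, so the transition state should be central. It expected H6 to stand about midway between C6 and C9. The forecaster expected O1-H1 to be stretched past its normal length.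

The calculation opens the path with an O1-H1 distance of 0.97 Å at the reactant end of the path and an H6-C6 distance of 1.11 Å. The other end of the path has an H1-O7 distance of 0.98 Å at the product end of the path and an H6-C9 distance of 1.10 Å. At the saddle point H1 stands between O7 and O1, and the optimised structure has an H1-O7 distance of 1.17 Å at the transition state and an O1-H1 distance of 1.21 Å. The forecast of 1.15 Å for O1-H1 turned out 0.06 Å too short, which counts as a hit. In the same structure H6 stands between C6 and C9, with an H6-C6 distance of 1.34 Å and an H6-C9 distance of 1.36 Å. The forecast of 1.45 Å for H6-C9 turned out 0.09 Å too long, which counts as a hit.

The lengths can now be set beside the electronic structure. Here by bond order is meant the Wiberg bond order in the IAO basis, by charge the IAO charge, at B3LYP-D3(BJ)/def2-SVP. The two bonds to H6 in the saddle point show an H6-C6 bond order of 0.46 at the transition state and an H6-C9 bond order of 0.44. The two bonds to H1 show an O1-H1 bond order of 0.41 and an H1-O7 bond order of 0.46. The bond order of H6-C9 at the transition state, 0.44, and that of H1-O7, 0.46, are about the same. For the two carbon-oxygen bonds the same structure has a C6-O1 bond order of 1.32 at the transition state and a C9-O7 bond order of 1.27.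

How far has each bond come? H6-C6 has made 50% of its change in bond order, and H6-C9 has made 48% of its change in bond order. O1-H1 has made 56% of its change in bond order, and H1-O7 has made 57% of its change in bond order. H6-C6 and H6-C9 are about equally far along at the transition state, and H1-O7 and O1-H1 are about equally far along at the transition state. The four forming and breaking bonds have made 53% of their change in bond order on average at the transition state. The blind forecast that the transition state would be central holds: the saddle point is central. Along the path the bonds change in one stage, and along the path H1-O7 and H6-C9 change together.

The two carbons that share H6 can be followed by charge. The carbon that gives it up has -0.01 e on C6 at the reactant end of the path and 0.15 e on C6 at the transition state. The carbon that receives it has 0.37 e on C9 at the reactant end of the path and 0.25 e on C9 at the transition state.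

What remains is the energy. For what comes next, the setting, unless another is named: free energy (low modes after Grimme, 1 M), ωB97X-D/def2-TZVP//B3LYP-D3(BJ)/def2-SVP, the gas phase, with a barrier measured from the complex of the two partners. Partner A carries an electronic distortion energy of partner A of 51.2 kcal/mol at B3LYP-D3(BJ)/def2-SVP in the gas phase. Partner B carries an electronic distortion energy of partner B of 16.0 kcal/mol at B3LYP-D3(BJ)/def2-SVP in the gas phase. The electronic distortion energy of partner B at B3LYP-D3(BJ)/def2-SVP in the gas phase, 16.0 kcal/mol, is smaller than that of partner A, 51.2 kcal/mol. Against these stands an electronic interaction energy of -46.9 kcal/mol between the two distorted partners at the transition state at B3LYP-D3(BJ)/def2-SVP in the gas phase. The 51.2 kcal/mol of electronic energy to distort partner A, the 16.0 kcal/mol of electronic energy to distort partner B and the electronic interaction energy of -46.9 kcal/mol between them add up to the barrier of 20.3 kcal/mol in electronic energy above the separated molecules at B3LYP-D3(BJ)/def2-SVP in the gas phase. For the step itself the calculation arrives at a barrier of 31.2 kcal/mol above the complex of the two partners, in free energy (low modes after Grimme, 1 M) at ωB97X-D/def2-TZVP//B3LYP-D3(BJ)/def2-SVP in the gas phase. The blind forecast of 44.0 kcal/mol for the barrier in free energy (low modes after Grimme, 1 M) above the complex of the two partners at ωB97X-D/def2-TZVP//B3LYP-D3(BJ)/def2-SVP in the gas phase turned out 12.8 kcal/mol too high.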